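`CC(=O)OC[C@:3]1(C(F)(F)F)[CH2:2][C:9](=O)[O:6]1>>CC(=O)OC[C:3](C(F)(F)F)=[O:6].O=[C:9]=[CH2:2]`

`CC(C)C[C@:3]1(C(F)(F)F)[CH2:2][C:9](=O)[O:6]1>>CC(C)C[C:3](C(F)(F)F)=[O:6].O=[C:9]=[CH2:2]`

Taken from left to right as drawn, the one reaction is a [2+2] cycloreversion of a beta-lactone to a ketene and a carbonyl compound and so is the other.

One group separates the two structures: where the acetoxymethyl member has an acetoxymethyl group on C3, the isobutyl member has an isobutyl group. On the left-hand side of each reaction stands a single molecule, a beta-lactone whose four-membered ring is made up of C2, C3, O6 and C9. On the right-hand side stand two molecules: ketene, the same for both members, and a carbonyl compound. Two ring bonds are gone on that side, C2-C3 and O6-C9, and with them the ring. Two bonds change in the other sense: C2-C9 rises to a double bond in the ketene, and C3-O6 rises to a double bond in the carbonyl compound. The changed group sits directly on C3, an atom whose bonds change, on both sides of each reaction. On the left-hand side it is a substituent of a ring carbon, bonded to the atom that also carries O6 and C2. On the right-hand side it is bound to C3 as the carbonyl carbon, in the one product that differs between the members.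

Either member's reaction energy is a difference between the separate, relaxed molecules of the two sides: right-hand side less left-hand side; reactants and products keep their gas-phase structures, and the solvent model is applied to these in a single-point calculation; reaction energies are ranked with their signs, the more negative being the lower, and not ranked at 1.0 kcal/mol or less apart; the reaction energies compared are electronic ones, from the single level B3LYP-D3(BJ)/def2-SVP.

The acetoxymethyl member has a reaction energy of 36.4 kcal/mol in the gas phase, the isobutyl member one of 32.1 kcal/mol; the two differ by 4.3 kcal/mol, with the isobutyl member the lower.

In a conductor-like polarizable continuum model of toluene, 36.0 kcal/mol is computed as the reaction energy of the acetoxymethyl member, 32.2 kcal/mol as that of the isobutyl member; the isobutyl member's reaction energy is the lower of the two, by 3.8 kcal/mol.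

Subtracting the acetoxymethyl member's reaction energy from the isobutyl member's gives the energy of a formal exchange: the isobutyl member's reaction forwards, the acetoxymethyl member's backwards.

Putting the conductor-like model of toluene in place of the gas phase shifts the acetoxymethyl member's reaction energy by -0.4 kcal/mol and the isobutyl member's by +0.1 kcal/mol: the difference goes from -4.3 kcal/mol to -3.8 kcal/mol, a change of 0.5 kcal/mol.

In this class, where 170 pairs of 138 reactions are counted, this change of medium shifts a reaction energy by 0.2 kcal/mol and the difference within a pair by 0.2 kcal/mol, median sizes; in eight pairs out of ten the difference changes by at most 0.5 kcal/mol; ranking is possible in the gas phase for 136 pairs: in the conductor-like model of toluene the ranking comes out the same in 135, opposite in none, too close to call in 1; this pair was itself counted.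

Given a further pair from this class, the difference in the gas phase is kept as the estimate in the conductor-like model of toluene, with 0.5 kcal/mol either way covering eight cases out of ten; the lower member stays the lower in 135 of 136 pairs that can be ranked; here the difference is no steadier than a single reaction energy, whose median shift is 0.2 kcal/mol against 0.2 kcal/mol; whether the continuum model is right in itself, these counts do not say.

For this pair the rule is off by 0.5 kcal/mol, a miss within the 0.5 kcal/mol that covers eight pairs in ten; in the gas phase as in the conductor-like model of toluene, the lower reaction energy belongs to the isobutyl member.

How often such an estimate holds was counted on some computed cases of the class; for further cases it may hold less often.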